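`[CH:1]#[N+:5][NH-:9].COc1cccc([C:7]#[CH:2])c1>>COc1cccc(-[c:7]2[cH:1][n:5][nH:9][cH:2]2)c1`

`[CH:1]#[N+:5][NH-:9].Fc1c(F)c(F)c([C:7]#[CH:2])c(F)c1F>>Fc1c(F)c(F)c(-[c:7]2[cH:1][n:5][nH:9][cH:2]2)c(F)c1F`

Each of the two reactions drawn here, read from left to right, is a 1,3-dipolar cycloaddition of a nitrile imine to an alkyne.

What stays the same in both reactions is the nitrile imine, a chain of three atoms. C1 carries one hydrogen and is joined by a triple bond to N5, which bears the formal positive charge; N5 is joined by a single bond to N9, which carries one hydrogen and the formal negative charge. The alkyne also keeps its reacting core in both cases: C2 is its terminal carbon, with one hydrogen, and C7 is its inner carbon, joined to C2 by a triple bond. In the 3-methoxyphenyl member and the pentafluorophenyl member alike, C1-C7 forms between the carbon end of the nitrile imine and the inner alkyne carbon, and N9-C2 forms between the nitrogen end and the terminal alkyne carbon. No bond breaks in either drawing; C1-N5 and C7-C2 remain as bonds within the new ring. The one group that is changed is the aryl ring on C7. In the 3-methoxyphenyl member, a methoxy group stands meta to the ring carbon bonded to C7; in the pentafluorophenyl member, fluorine occupies all five remaining ring positions. Either ring sits directly on a reacting atom, C7, which takes part in a new bond. Each product is a pyrazole with a five-membered ring running through C7, C1, N5, N9 and C2. N9 keeps its hydrogen, and the aryl ring stays on C7, between C1 and C2.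

The two barriers have the same kind of zero: the separated molecules; two barriers that lie 1.0 kcal/mol or less apart count as too close to call; the geometries come from B3LYP-D3(BJ)/def2-SVP for both levels; the kind of energy and the medium stay the same throughout: electronic energy, in the gas phase.

At B3LYP-D3(BJ)/def2-SVP one finds a barrier of 7.4 kcal/mol for the 3-methoxyphenyl member and of 5.2 kcal/mol for the pentafluorophenyl member; the gap is 2.2 kcal/mol, and the lower barrier is the pentafluorophenyl member's.

At ωB97M-V/def2-TZVP the calculation gives 9.8 kcal/mol for the 3-methoxyphenyl member and 8.0 kcal/mol for the pentafluorophenyl member: the two lie 1.8 kcal/mol apart, and the pentafluorophenyl member has the lower barrier.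

Set against B3LYP-D3(BJ)/def2-SVP, ωB97M-V/def2-TZVP moves the 3-methoxyphenyl member's barrier by +2.4 kcal/mol and the pentafluorophenyl member's by +2.8 kcal/mol; the pentafluorophenyl member's barrier less the 3-methoxyphenyl member's makes a gap of -2.2 kcal/mol before the change and of -1.8 kcal/mol after, a move of 0.4 kcal/mol.

For the 107 pairs counted in this class, which 111 reactions make up, 3.3 kcal/mol is the median size of a barrier's move and 0.2 kcal/mol that of a gap's; eight of ten gaps move by 0.5 kcal/mol or less; where the gap is called at B3LYP-D3(BJ)/def2-SVP, in 50 pairs, the order holds at ωB97M-V/def2-TZVP in 43, turns in none and is too close to call in 7; the class's count takes in this pair too.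

With a further pair of the class in view, take the gap at B3LYP-D3(BJ)/def2-SVP as the estimate of the gap at ωB97M-V/def2-TZVP, usually to within 0.5 kcal/mol; a single barrier is another matter: its median move, 3.3 kcal/mol, is at least twice the gap's, 0.2 kcal/mol; these numbers leave aside how near either level comes to the truth.

With 0.4 kcal/mol, the move of this pair's gap lies within the allowance of 0.5 kcal/mol; and the order stands: the lower barrier is the pentafluorophenyl member's at B3LYP-D3(BJ)/def2-SVP and at ωB97M-V/def2-TZVP.

How often such an estimate holds was counted on some computed cases of the class; for further cases it may hold less often.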